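Look first at what hangs on the ring in `C[Si](C)(C)C[C:6]1=[CH:8][C:9](=O)[C@H:1]1C>>C[Si](C)(C)C/[C:6](=[CH:1]\C)[CH:8]=[C:9]=O`. The four-membered ring is made of C1, C6, C8 and C9. C9 carries the ketone oxygen. C1 carries a methyl group and a hydrogen, C8 carries only a hydrogen, and C6 carries a trimethylsilylmethyl group, with a methylene between the ring and the silicon. No bond to silicon changes as drawn.

The step drawn here, read from left to right, is an electrocyclic ring opening of a cyclobutenone to a vinylketene.

Reading the two sides against each other, one bond breaks: C9-C1, the ring bond between the ketone carbon and the carbon with the methyl group. On the right, C9-C8 rises to a double bond and C6-C1 rises to a double bond, while C8-C6 drops to a single bond. The silicon group stays on C6, and the methyl group stays on C1.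

That leaves plain questions. How stretched is the breaking bond at the saddle point? How far have the other ring bonds moved by then? Does charge shift at the two ends of the breaking bond? How high is the climb, and where does the step end?

Start with the length. The optimised structures have C9-C1 at 1.57 Å at the reactant end of the path and C9-C1 at 2.08 Å at the transition state.

Next, the bonding. The bond orders are of Wiberg's kind, in the IAO basis and the charges are IAO charges, at B3LYP-D3(BJ)/def2-SVP. C9-C1 has covered 54% of the way to its product bond order at the transition state, with a bond order of 0.44 for C9-C1. The three remaining ring bonds carry a bond order of 1.37 for C9-C8, a bond order of 1.30 for C6-C1 and a bond order of 1.34 for C8-C6. The saddle point is central, and along the path the bonds change in one stage.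

Now the two ends of the breaking bond. The ketone carbon has 0.37 e on C9 at the reactant end of the path and 0.38 e on C9 at the transition state. The carbon with the methyl group has -0.15 e on C1 at the reactant end of the path and -0.21 e on C1 at the transition state.

Then the height of the climb. From here on, read every energy as free energy (low modes after Grimme, 1 atm) at ωB97M-V/def2-TZVP on geometries from B3LYP-D3(BJ)/def2-SVP in the gas phase unless the sentence names something else, and every barrier as measured from the minimum at the reactant end of the path. Opening the ring costs a 25.5 kcal/mol barrier in free energy (low modes after Grimme, 1 atm) above the minimum at the reactant end of the path at ωB97M-V/def2-TZVP//B3LYP-D3(BJ)/def2-SVP in the gas phase.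

Does a surrounding medium change the climb? The barrier, counted from the reactant at its lowest located minimum, rises by 1.4 kcal/mol on the way from the gas phase into the SMD (solvation model based on density) continuum model of toluene, at B3LYP-D3(BJ)/def2-SVP, in electronic energy. The barrier, counted from the reactant at its lowest located minimum, rises by 2.1 kcal/mol on the way from the gas phase into the SMD (solvation model based on density) continuum model of acetonitrile, at B3LYP-D3(BJ)/def2-SVP, in electronic energy.

And the end of the step? The open chain comes out with a 0.9 kcal/mol reaction energy in free energy (low modes after Grimme, 1 atm) between the minima at the two ends of the path at ωB97M-V/def2-TZVP//B3LYP-D3(BJ)/def2-SVP in the gas phase.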